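What can be read off the drawing before any number is asked for? The reactant `C=[CH:5][O:6][C:3](=C)[NH2:9]` has one oxygen, O6, between two carbons. On one side stands C5, a carbon of a vinyl group. On the other side stands C3, which bears two further groups: the amino nitrogen N9 and a terminal methylene carbon, which in the labelling of the other channel, `C=[CH:5][O:6][C:3](N)=[CH2:8]`, is C8. Both N9 and C8 are thus bonded to C3, and C3 is bonded through O6 to C5.

Which bonds does each channel change? In channel 2, `C=[CH:5][O:6][C:3](=C)[NH2:9]>>C=[C:3]=[O:6].C=[CH:5][NH2:9]`, N9-C5 forms, C5-O6 breaks and C3-N9 breaks, and two molecules stand on the product side, `C=C=O` and `C=CN`. In channel 1, `C=[CH:5][O:6][C:3](N)=[CH2:8]>>C=[CH:5][CH2:8][C:3](N)=[O:6]`, C5-C8 forms and C5-O6 breaks; C3-O6 rises to a double bond, C3-C8 drops to a single bond, and one molecule results, `C=CCC(N)=O`. In each channel the reacting atoms at the saddle point make a ring of four atoms.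

What would one say from the structures alone? The forecaster mistook channel 1, which as drawn runs over only the four atoms C5, O6, C3 and C8, for a cyclic shift over six atoms that would need no separation of charge. It reasoned that the amino group would push electron density toward C8 and that the product's amide carbonyl would help as well. For channel 2 the forecaster argued that moving the amino group over a ring of four centres should demand a great deal, and it thought that making the ketene would add to this. The forecaster expected that channel 1 would have the lower barrier, with a wide gap between the two.

An energy needs its convention named: barriers are counted from the reactant as the data set optimised it on its own; unless something else is named they are given in electronic energy, in the gas phase, at B3LYP-D3/TZVP. The energies are the RGD1 data set's own, at B3LYP-D3/TZVP; the set assigned each saddle point to its reaction with a trained classifier and reports no path followed from any of them at a DFT level; bond orders and charges are ours, at B3LYP-D3(BJ)/def2-SVP on the data set's geometries. On the two barriers: the blind forecast that channel 1 would have the lower barrier holds: the barrier in electronic energy at B3LYP-D3/TZVP in the gas phase (above the reactant as the data set optimised it on its own) on channel 2, 56.6 kcal/mol, is higher than that on channel 1, 52.5 kcal/mol. As to the distance between them, the blind forecast of 30.0 kcal/mol for the gap by which channel 1 would lie below the other, both barriers taken in electronic energy at B3LYP-D3/TZVP in the gas phase (above the reactant as the data set optimised it on its own), came out 25.9 kcal/mol too large.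

What does the comparison of the two saddle points come to? In the calculation channel 1 has the lower barrier of the two channels told here, and the barrier in electronic energy at B3LYP-D3/TZVP in the gas phase (above the reactant as the data set optimised it on its own) of channel 2 lies 4.1 kcal/mol above that of channel 1.

Where do the two product sides stand? Here the reaction energy in electronic energy at B3LYP-D3/TZVP in the gas phase (between the molecules of the two sides, each as the data set optimised it on its own) on channel 2, 5.7 kcal/mol, is higher than that on channel 1, -32.0 kcal/mol.

How far has each bond come at the saddle point? That question needs a measure: charges are IAO charges and bond orders are Wiberg bond orders in the IAO basis, at B3LYP-D3(BJ)/def2-SVP on the data set's geometries. For channel 2, N9-C5 has made 51% of its change in bond order at the transition state of channel 2, C5-O6 has made 49% of its change in bond order, and C3-N9 has made 19% of its change in bond order. Setting the third bond against the forming one: at the transition state of channel 2, C3-N9 is less advanced than N9-C5. By the same shares, the transition state of channel 2 is early. For channel 1, C5-C8 has made 50% of its change in bond order at the transition state of channel 1, and C5-O6 has made 44% of its change in bond order. On its position, the transition state of channel 1 is central.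

What do the atoms carry at the two saddle points? C5 is the carbon that changes partner in both channels, and the charge on C5 at the transition state of channel 1, 0.07 e, is more negative than that at the transition state of channel 2, 0.10 e. The atom that takes hold of C5 differs: channel 2 shows a charge of -0.33 e on N9 at the transition state of channel 2, and channel 1 shows a charge of -0.47 e on C8 at the transition state of channel 1. O6 is released from C5 in both, and the charge on O6 at the transition state of channel 2, -0.44 e, is more negative than that at the transition state of channel 1, -0.38 e. Does the charge on O6 go along with the barrier in this pair? In this pair the lower barrier in electronic energy at B3LYP-D3/TZVP in the gas phase goes with the less negative charge on O6 at the transition state.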